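In `N#CC[C@H:7]1[CH2:1][N:5]1[N:6]=O>>N#CC[CH:7]=[CH2:1].O=[N+:6]=[N-:5]` I have two bonds to break: C7-N5 and C1-N5. The step drawn here, read from left to right, is a cheletropic loss of nitrous oxide from an N-nitrosoaziridine. I start with the reactant, `N#CC[C@H:7]1[CH2:1][N:5]1[N:6]=O`. It holds a three-membered ring. The ring atoms are C1, C7 and N5. C7 carries a cyanomethyl group, a methylene joined to the cyano group. C1 bears two hydrogens beside its ring bonds. N5 carries N6, and N6 carries the oxygen of the nitroso group. Nothing else hangs on N5.

I break both ring bonds to N5 and see what is left. One fragment holds N5, N6 and the oxygen: `[N-:5]=[N+:6]=O`. The other holds C1, C7 and the side chain: `[CH2:1]=[CH:7]CC#N`. There C7-C1 rises to a double bond. In the nitrogen fragment, N5-N6 rises to a double bond. N6 stands in the centre of that chain, with N5 and the oxygen at its two ends. C7 bears the side chain and C1 does not. So C7-N5 and C1-N5 are two distinct bonds, and I have to treat them apart.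

That is the drawing. The open matters are on the path. For the numbers I fix the ground now: the level is B3LYP-D3(BJ)/def2-SVP in the gas phase and the energies are given in electronic energy, unless something else is named; a barrier is counted from the minimum at the reactant end of the path. Also, the bond orders are of Wiberg's kind, in the IAO basis.

I go to the two ring bonds, C7-N5 and C1-N5. In the calculation, 2% into the stretch of the path in which the bonds change, the electronic energy at B3LYP-D3(BJ)/def2-SVP in the gas phase stands at 9.4 kcal/mol above the minimum at the reactant end of the path; C7-N5 is 1.48 Å long (bond order 0.89), C1-N5 is 1.52 Å long (0.91).

Where does the transition state lie? The transition state comes at 46% of the stretch of the path in which the bonds change. How high does the path stand there? The calculation gives a 25.8 kcal/mol barrier in electronic energy above the minimum at the reactant end of the path at B3LYP-D3(BJ)/def2-SVP in the gas phase. Beside that barrier stands a 30.2 kcal/mol barrier in electronic energy above the minimum at the reactant end of the path at ωB97M-V/def2-TZVP//B3LYP-D3(BJ)/def2-SVP in the gas phase.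

Do C7-N5 and C1-N5 change together or one after the other? Along the path C1-N5 changes before C7-N5. How far have the bond changes come at the transition state? Judged by how far the bond changes have come at the transition state, 44% on average (under 40% early, over 60% late), the transition state is central; the per cent of the stretch says where it lies on the way, which is another measure. At which point of the stretch does each ring bond reach the midpoint of its change? C1-N5 reaches half of its change at 42% of the stretch of the path in which the bonds change, and C7-N5 reaches half of its change at 57% of that stretch. The path has a single stage.

I return to C7-N5 and C1-N5. In the computed path, 95% into the stretch of the path in which the bonds change, the electronic energy at B3LYP-D3(BJ)/def2-SVP in the gas phase stands at 1.6 kcal/mol above the minimum at the reactant end of the path; C7-N5 is 2.19 Å long (bond order 0.09), C1-N5 is 2.50 Å long (0.03). At 95% of that stretch the path is not yet at its end: the energy there lies 27.6 kcal/mol above the minimum at the product end of the path. The step has a reaction energy in electronic energy between the minima at the two ends of the path at B3LYP-D3(BJ)/def2-SVP in the gas phase that comes to -26.0 kcal/mol.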